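The bonds that have to be made and broken stand in the reaction `Cl[B:2](Cl)[CH2:1]/[CH:3]=[CH:5]/C1CCC1>>Cl[B:2](Cl)[C@@H:5](C1CCC1)[CH:3]=[CH2:1]`: B2-C5 forms and B2-C1 breaks, and the boron atom passes from one end of a three-carbon chain to the other. B2 carries two chlorine atoms in the reactant and a single bond to the methylene carbon C1. C1 is bonded to C3, and C3 and C5 share a double bond drawn with the (E) arrangement. C3 and C5 each bear one hydrogen, and C5, at the other end of the chain from boron, carries a cyclobutyl group, a saturated ring of four carbon atoms joined to C5 through one of them. In the same step C1-C3 rises to a double bond and C3-C5 drops to a single bond. In the product C1 is a methylene end with no boron on it, and C5 is a stereocentre, drawn as one configuration, that bears B2, C3, the cyclobutyl group and one hydrogen. This reaction's class has a card (the numbers of one class's reactions, counted together), which rests on 32 reactions of our own computing; each is, as drawn, a 1,3-borotropic shift of an allylboron compound; all of them start from an allyldichloroborane with an (E) group on the far end carbon of the allyl part. Measured from the minimum at the reactant end of the path, every barrier here is an electronic energy at ωB97M-V/def2-TZVP//B3LYP-D3(BJ)/def2-SVP in the gas phase. With 22.5 kcal/mol as their median, eight of ten of the card's barriers fall between 21.0 kcal/mol and 25.6 kcal/mol. For a member left out, the estimate by the others' median lies 1.3 kcal/mol from its calculated barrier on the mean; it comes within two kcal/mol for 84% of the members. Without this reaction in the count the card's median, its estimate, is 22.5 kcal/mol. This reaction's barrier from the calculation itself is 20.9 kcal/mol. That lies at the lower edge of the span of the card's middle eight tenths, within 0.1 kcal/mol of that end. Estimate and calculation lie 1.6 kcal/mol apart, the estimate too high; on the mean the card errs by 1.3 kcal/mol, so this miss is about as large. At the saddle point, B2-C5: between 1.73 Å and 1.77 Å in eight of ten of the card's reactions, 1.76 Å by the card's estimate, 1.74 Å in the calculation; B2-C1: between 1.85 Å and 1.92 Å in eight of ten of the card's reactions, 1.89 Å by the card's estimate, 1.87 Å in the calculation.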